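What can be read off the drawing before any number is asked for? The reactant is `[H]/N=[C:4](/C)[N:8](C)[C:2](N)=[CH2:5]`. C4 carries a methyl group and a doubly bonded imine nitrogen with its hydrogen, and it hangs on N8. N8 bears a methyl group of its own and is joined to C2. C2 carries an amino group and is doubly bonded to the terminal methylene carbon C5. In the product, `[H]/N=[C:4](/C)[CH2:5]/[C:2](N)=[N:8]/C`, C4 sits on C5. So the N8-C4 bond breaks and a new bond C4-C5 forms. The C2-C5 bond drops to a single bond, and N8-C2 rises to a double bond. The reacting atoms C4, N8, C2 and C5 form a ring of four atoms at the transition state.

What would one make of this from the structures alone? The forecaster pictured C5 as a nucleophilic end and C4 as an electrophilic carbon, so that the new bond would be a push-pull contact within the four-centre array. The forecaster reasoned that a ring so small would make the shift costly, and it expected a barrier to suit. The forecaster argued that push and pull would act on the same array at once, so that neither bond change should run clearly in front of the other. The forecaster judged the reaction to be roughly balanced in energy, so the transition state should be central. The forecaster concluded that the path would run in one stage through one transition state.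

Two conventions have to be known before any number can be read. For the energies, energies are given in electronic energy at B3LYP-D3(BJ)/def2-SVP in the gas phase, unless something else is named, and a barrier is counted from the minimum at the reactant end of the path. For the bonds, the bond orders are of Wiberg's kind, in the IAO basis.

Where do C4 and C5 stand at the reactant end of the stretch, and what does N8-C4 look like there? In the calculation, 1% into the stretch of the path in which the bonds change, the electronic energy at B3LYP-D3(BJ)/def2-SVP in the gas phase stands at 6.1 kcal/mol above the minimum at the reactant end of the path; C4-C5 is 2.85 Å long (bond order 0.01), N8-C4 is 1.43 Å long (1.00).

The next thing to know is the height of the top. The path passes over a barrier of 47.3 kcal/mol in electronic energy above the minimum at the reactant end of the path at B3LYP-D3(BJ)/def2-SVP in the gas phase. A second functional on the same geometry yields a barrier of 47.0 kcal/mol in electronic energy above the minimum at the reactant end of the path at ωB97M-V/def2-TZVP//B3LYP-D3(BJ)/def2-SVP in the gas phase. On the height, the blind forecast of 40.0 kcal/mol for the barrier in electronic energy above the minimum at the reactant end of the path at B3LYP-D3(BJ)/def2-SVP in the gas phase lies 7.3 kcal/mol under the calculated value.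

Where on the path does that top lie? The computed path answers that the transition state comes at 67% of the stretch of the path in which the bonds change. The blind forecast that the transition state would be central holds: judged by how far the bond changes have come, the transition state is central.

What do the two bonds at C4 look like just beyond the top? Both lengths and both bond orders are worth reading there: 74% into the stretch of the path in which the bonds change, the electronic energy at B3LYP-D3(BJ)/def2-SVP in the gas phase stands at 43.2 kcal/mol above the minimum at the reactant end of the path; C4-C5 is 1.75 Å long (bond order 0.78), N8-C4 is 1.72 Å long (0.52).

How is the pace of each bond to be pinned down? For the forming bond, C4-C5 reaches half of its change at 65% of the stretch of the path in which the bonds change, and for the breaking one, N8-C4 reaches half of its change at 73% of that stretch. As to the sequence, the blind forecast that the two bonds would change together along the path has the numbers leaning against it: they put the forming bond C4-C5 ahead, though not by enough on every measure for a firm call.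

One question is left, the shape of the path as a whole. Regarding that shape, the forecast that the path would run in one stage does not hold: the path runs in two stages through a single transition state, with no minimum between them.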